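`COC(=O)[C@:6]12[C@@H](c3nccs3)C[C@H:1]([CH:5]=[CH:4]1)[O:7][C:3]2=O`

What becomes of C6-C3 and C1-O7 in `COC(=O)[C@:6]12[C@@H](c3nccs3)C[C@H:1]([CH:5]=[CH:4]1)[O:7][C:3]2=O>>COC(=O)[C:6]1=[CH:4][CH:5]=[CH:1]C[C@@H]1c1nccs1.O=[C:3]=[O:7]`?

The step drawn here, read from left to right, is a retro-Diels-Alder loss of carbon dioxide from the bicyclic adduct of a 2-pyrone and an alkene.

Both bonds break, and no pair of atoms is newly joined. C6-C3 and C1-O7 are the two outer bonds of a single bridge, the one made of C3 and O7.

What is the starting molecule? It is a bicycle with C6 and C1 as bridgeheads, linked by three bridges of two atoms each, and each of its rings has six atoms. One bridge is the lactone unit: C3 carries the carbonyl oxygen, and O7 links C3 to C1. The second is the double bond between C4 and C5, with C4 on C6 and C5 on C1. The third is saturated, with a methine carbon on C6 and a methylene carbon on C1.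

What sits at the reacting atoms? C6 is quaternary: besides C3 and C4, it bears a methyl ester group and the methine carbon. That methine carbon carries a thiazole ring, joined through the ring carbon between nitrogen and sulfur. C1 bears one hydrogen besides O7, C5 and the methylene carbon. C4 and C5 bear one hydrogen each.

What is new in the products? C3 leaves with both its oxygens as carbon dioxide, and O7-C3 rises to a double bond. The other product is a carbon ring of six atoms with two double bonds. C6-C4 rises to a double bond, C5-C1 rises to a double bond, and C4-C5 drops to a single bond. The methyl ester group now stands on a doubly bonded C6, and C1 bears its hydrogen and the methylene carbon.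

In this class one molecule passes through the saddle point; level, geometries and harmonic frequencies: B3LYP-D3(BJ)/def2-SVP; an ideal gas, 298.15 K, 1 atm; barriers count from the reactant at its lowest located minimum. A free energy of activation holds more than the electronic barrier: the changes in zero-point energy and thermal enthalpy, and the entropy change times minus the temperature. In electronic energy the barrier is 30.1 kcal/mol, in free energy 27.4 kcal/mol: this step's correction comes to -2.7 kcal/mol. The entropy term alone comes to -0.6 kcal/mol: a single molecule keeps its translation and nearly all its rotation on the way to the saddle point. In the 244 steps counted for this class the median correction is -3.0 kcal/mol, four in five from -3.5 kcal/mol to -2.6 kcal/mol; this step's correction lies inside that range. A margin of 0.5 kcal/mol around the electronic barrier less 3.0 kcal/mol took in at least four in five of these steps: keep it for a further step. Checked on this step itself: 27.1 kcal/mol from the rule, 27.4 kcal/mol from the calculation, a distance of 0.3 kcal/mol, inside the margin.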